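`C[C:8](C)=[CH:3][CH2:4][O:1][S@:2](=O)C#N>>C[C:8](C)([CH:3]=[CH2:4])[S:2](=O)(C#N)=[O:1]`

`C[C:8](C)=[CH:3][CH2:4][O:1][S@:2](=O)c1ccco1>>C[C:8](C)([CH:3]=[CH2:4])[S:2](=O)(c1ccco1)=[O:1]`

One class holds both reactions shown: taken from left to right as drawn, either one is a [2,3] rearrangement of an allyl sulfinate to an allyl sulfone.

The cyano member and the 2-furyl member share one labelled chain on the left-hand side: C8, which bears two methyl groups, is double-bonded to C3; C3 is joined to the methylene carbon C4; C4 is joined to O1; and O1 is joined to S2, a sulfur that also bears one doubly bonded oxygen and the varied group. On the right-hand side of each reaction stands a sulfone: S2 carries two doubly bonded oxygens, one of them O1, and is joined to C8, which also bears a vinyl group made of C3 and C4. In both reactions the bond C8-S2 forms and the bond C4-O1 breaks. C8-C3 drops to a single bond, C3-C4 rises to a double bond, and O1-S2 rises to a double bond. The one group that is changed is the substituent on S2: a cyano group in the cyano member, and in the 2-furyl member a 2-furyl group joined through a ring carbon. On both sides that group sits directly on S2, an atom whose bonds change.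

Only the level changes; the reaction energies stay electronic and in the gas phase; both reaction energies are defined alike: the difference between the reactant and the product, each at its lowest located minimum, with the left-hand side subtracted; reactants and products keep the structures optimised at B3LYP-D3(BJ)/def2-SVP, at whichever level their energy is computed; lower means more negative or less positive, and a lower member is named only where the two differ by more than 1.0 kcal/mol.

The cyano member's reaction energy at B3LYP-D3(BJ)/def2-SVP amounts to 8.6 kcal/mol, the 2-furyl member's to 5.7 kcal/mol; the 2-furyl member's reaction energy is the lower of the two, by 2.9 kcal/mol.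

For the reaction energy at B3LYP-D3(BJ)/def2-TZVP the calculation returns -3.2 kcal/mol for the cyano member and -6.5 kcal/mol for the 2-furyl member; the 2-furyl member's reaction energy is the lower of the two, by 3.3 kcal/mol.

On paper, the 2-furyl member's reaction forwards and the cyano member's backwards add up to an exchange, whose energy is the 2-furyl member's reaction energy less the cyano member's.

The step from B3LYP-D3(BJ)/def2-SVP to B3LYP-D3(BJ)/def2-TZVP changes the reaction energy of the cyano member by -11.8 kcal/mol and that of the 2-furyl member by -12.2 kcal/mol; the difference was -2.9 kcal/mol and becomes -3.3 kcal/mol: a change of 0.4 kcal/mol.

In this class, where 98 pairs of 66 reactions are counted, signs aside, the median is 14.0 kcal/mol for a reaction energy's shift and 0.4 kcal/mol for a difference's change, and 0.8 kcal/mol bounds the change in eight pairs out of ten; of 62 pairs with a lower member at B3LYP-D3(BJ)/def2-SVP, that member is still the lower at B3LYP-D3(BJ)/def2-TZVP in 54, the other one in none, and the call is too close in 8; the pairs counted for the class include this pair.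

For one more pair from the class, the difference at B3LYP-D3(BJ)/def2-SVP is kept as the estimate at B3LYP-D3(BJ)/def2-TZVP, with 0.8 kcal/mol either way covering eight cases out of ten; the lower member stays the lower in 54 of 62 pairs that can be ranked; for a single reaction energy the median shift is 14.0 kcal/mol: at least twice a difference's 0.4 kcal/mol; the accuracy of either level is not what these counts test.

Held against that rule, this pair's difference changes by 0.4 kcal/mol, within the rule's 0.8 kcal/mol; at B3LYP-D3(BJ)/def2-SVP as at B3LYP-D3(BJ)/def2-TZVP, the lower reaction energy belongs to the 2-furyl member.

How often such an estimate holds was counted on some computed cases of the class; for further cases it may hold less often.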